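`COC(=O)[N:3]=[N+:8]=[N-:9].C[C:7]#[C:4]C(F)F`

Five atoms make up the ring in which the bonds change: N3, N8 and N9 of the azide, and C4 and C7 of the alkyne. A sceptic starts from the drawing, and the reaction with those labels is `COC(=O)[N:3]=[N+:8]=[N-:9].C[C:7]#[C:4]C(F)F>>COC(=O)[n:3]1[n:8][n:9][c:4](C(F)F)[c:7]1C`. As drawn, from left to right, this step is a 1,3-dipolar cycloaddition of an azide to an alkyne.

Now read that drawing atom by atom. N3 carries the ester group. N8 bears the formal positive charge and N9, the terminal nitrogen of the azide, bears the formal negative charge. On the alkyne, C7 carries the methyl group and C4 carries the difluoromethyl group. In the drawn product N3 is bonded to C7 and N9 is bonded to C4, so two new bonds close a five-membered ring. The ester group stays on N3, the methyl group on C7 and the difluoromethyl group on C4. N3-N8, N8-N9 and C7-C4 lie inside the ring as well. The drawn azide has double bonds at N3-N8 and N8-N9, and the drawn alkyne has a triple bond at C7-C4. No atom is lost on the way from the two molecules to the ring.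

So much for what can be read off the structures; the rest has to be asked for. Which energy is meant in what comes next, and counted from where? Unless something else is named, an energy here is an electronic energy at B3LYP-D3(BJ)/def2-SVP in the gas phase, and a barrier is counted from the complex of the two partners. And what does a bond order mean here? Bond orders are Wiberg bond orders in the IAO basis.

Where on the path does the transition state lie? The transition state is reached at 30% of the stretch of the path in which the bonds change. How high does that saddle point stand? The calculation gives a 22.1 kcal/mol barrier above the complex of the two partners, in electronic energy at B3LYP-D3(BJ)/def2-SVP in the gas phase. Beside it stands a 25.1 kcal/mol barrier above the complex of the two partners, in electronic energy at ωB97M-V/def2-TZVP//B3LYP-D3(BJ)/def2-SVP in the gas phase. And how far have the bond changes come at that saddle point? Judged by how far the bond changes have come at the transition state, 21% on average (under 40% early, over 60% late), the transition state is early; the per cent of the stretch says where it lies on the way, which is another measure. Along the path the bonds change in one stage.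

Take the two new bonds, N3-C7 and N9-C4: what do they measure further on, and what bond orders do they carry? Once 50% of the stretch of the path in which the bonds change lies behind, the electronic energy at B3LYP-D3(BJ)/def2-SVP in the gas phase has come to 16.8 kcal/mol above the complex of the two partners; N3-C7 measures 2.08 Å (bond order 0.46), N9-C4 measures 1.86 Å (0.61). Keep to the same atoms, N3 with C7 and N9 with C4: what has become of these two bonds further on still? Once 97% of that stretch lies behind, the energy has come to -34.5 kcal/mol; N3-C7 measures 1.51 Å (bond order 1.10), N9-C4 measures 1.40 Å (1.22). Careful here: the point at 97% of that stretch is not the path's end: its energy stands 26.8 kcal/mol above the minimum at the product end of the path. Computed, the step has a reaction energy between the minima at the two ends of the path, in electronic energy at B3LYP-D3(BJ)/def2-SVP in the gas phase that comes to -61.3 kcal/mol.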